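`CO[C:2]1=[CH:4][C:3](=O)[C@@H:1]1C>>CO/[C:2]([CH:4]=[C:3]=O)=[CH:1]/C`

`C[C@@H:1]1[C:3](=O)[CH:4]=[C:2]1c1c(F)c(F)c(F)c(F)c1F>>C/[CH:1]=[C:2](/c1c(F)c(F)c(F)c(F)c1F)[CH:4]=[C:3]=O`

The two reactions shown share their class: either one, taken from left to right as drawn, is an electrocyclic ring opening of a cyclobutenone to a vinylketene.

One group is changed from one member to the other: the methoxy member has a methoxy group on C2, bonded through its oxygen, and the pentafluorophenyl member has a pentafluorophenyl ring on C2, bonded through a ring carbon. On the left-hand side of each member stands a cyclobutenone, a ring of four carbon atoms. In that ring C3 bears the carbonyl oxygen, C1 bears a methyl group and a hydrogen, C4 bears a hydrogen, and C2 bears the changed group. On the right-hand side stands a vinylketene, an open chain with the carbonyl oxygen at one end and the methyl group at the other. In both members C3-C1 breaks, and the right-hand side has no four-membered ring. C3-C4 rises to a double bond, C2-C1 rises to a double bond, and C4-C2 drops to a single bond. The changed group stands on C2 on both sides, in the ring on the left and in the chain between C1 and C4 on the right. C2 is one of the atoms whose bonds change: C2-C1 and C4-C2 both end on it. C2 is also next to C1, one end of the bond that breaks.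

Right-hand side less left-hand side, taken between the reactant and the product, each at its lowest located minimum: that is either member's reaction energy; the structures of reactants and products were optimised once, at B3LYP-D3(BJ)/def2-SVP, and both levels use them; two reaction energies within 1.0 kcal/mol of each other are too close to call; otherwise the more negative one is named as the lower; gas phase and electronic energy are common to the four reaction energies.

The methoxy member has a reaction energy of 2.2 kcal/mol at B3LYP-D3(BJ)/def2-SVP, the pentafluorophenyl member one of 0.5 kcal/mol: the pentafluorophenyl member is lower in reaction energy by 1.7 kcal/mol.

For the reaction energy at ωB97M-V/def2-TZVP the calculation returns 4.8 kcal/mol for the methoxy member and 1.3 kcal/mol for the pentafluorophenyl member; the pentafluorophenyl member's reaction energy is the lower of the two, by 3.5 kcal/mol.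

Subtracting the methoxy member's reaction energy from the pentafluorophenyl member's gives the energy of a formal exchange: the pentafluorophenyl member's reaction forwards, the methoxy member's backwards.

The methoxy member's reaction energy shifts by +2.6 kcal/mol between B3LYP-D3(BJ)/def2-SVP and ωB97M-V/def2-TZVP; the pentafluorophenyl member's shifts by +0.8 kcal/mol; with its sign, the difference is -1.7 kcal/mol before and -3.5 kcal/mol after the change, 1.8 kcal/mol apart.

For 350 pairs from 307 reactions of the class, this change of level shifts a reaction energy by 2.2 kcal/mol and the difference within a pair by 0.8 kcal/mol, median sizes; in eight pairs out of ten the difference changes by at most 1.4 kcal/mol; ranking is possible at B3LYP-D3(BJ)/def2-SVP for 259 pairs: at ωB97M-V/def2-TZVP the ranking comes out the same in 214, opposite in none, too close to call in 45; this pair is part of that count.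

In the case of one more pair from this class, the difference at ωB97M-V/def2-TZVP can be put equal to the one at B3LYP-D3(BJ)/def2-SVP, a rule that is off by 1.4 kcal/mol or less eight times out of ten; of the 259 ranked pairs the ranking survives in 214; single reaction energies are shifted at least twice as much, 2.2 kcal/mol against 0.8 kcal/mol in the median; whether either level is right in itself, these counts do not say.

This pair: a change of 1.8 kcal/mol in the difference, outside the 1.4 kcal/mol that covers eight pairs in ten; and the pentafluorophenyl member keeps the lower reaction energy from B3LYP-D3(BJ)/def2-SVP to ωB97M-V/def2-TZVP.

How often such an estimate holds was counted on some computed cases of the class; for further cases it may hold less often.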